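`C/[N:6]=[CH:2]/[CH:3]=[C:9](/[N+](=O)[O-])[CH3:4]>>C[NH:6]/[CH:2]=[CH:3]\[C:9]([N+](=O)[O-])=[CH2:4]`

`CC(=O)c1ccc(/[C:9](=[CH:3]/[CH:2]=[N:6]/C)[CH3:4])cc1>>CC(=O)c1ccc([C:9](/[CH:3]=[CH:2]\[NH:6]C)=[CH2:4])cc1`

The two reactions shown share their class: either one, taken from left to right as drawn, is a [1,5] sigmatropic shift of hydrogen from a methyl group, cis to the imine carbon and facing the lone pair of nitrogen, to the nitrogen of a 1-azadiene, giving a dienamine.

One group on C9 separates the two reactions: the nitro member bears a nitro group on that carbon, the 4-acetylphenyl member a 4-acetylphenyl group. On the left-hand side of each reaction stands an azadiene, with the chain N6, C2, C3, C9 and, on C9, the methyl carbon C4, which bears H4. On the right-hand side stands a dienamine, with the former H4 on N6 and C4 as a methylene end. In both members the right-hand side has the N-H bond H4-N6, and the bond H4-C4 is gone. Along the chain, C4-C9 rises to a double bond, C9-C3 drops to a single bond, C3-C2 rises to a double bond and C2-N6 drops to a single bond. On both sides the changed group is bound to C9, through the nitro nitrogen in the nitro member and through a ring carbon in the 4-acetylphenyl member. C9 is itself an atom whose bonds change, C4-C9 and C9-C3; it stands next to C4 and three bonds from N6. The acetyl group of the 4-acetylphenyl member stands on the ring carbon opposite that point of attachment, outside the atoms whose bonds change.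

The reaction energies compared are electronic ones, from the single level B3LYP-D3(BJ)/def2-SVP; reactants and products keep their gas-phase structures, and the solvent model is applied to these in a single-point calculation; right-hand side less left-hand side, taken between the reactant and the product, each at its lowest located minimum: that is either member's reaction energy; reaction energies are ranked with their signs, the more negative being the lower, and not ranked at 1.0 kcal/mol or less apart. In the gas phase the nitro member shows a reaction energy of 2.7 kcal/mol, the 4-acetylphenyl member one of 2.2 kcal/mol; the two differ by 0.5 kcal/mol: too close to call. In a conductor-like polarizable continuum model of toluene the reaction energy of the nitro member is 3.5 kcal/mol and that of the 4-acetylphenyl member 1.9 kcal/mol; the difference comes to 1.6 kcal/mol, and the lower value belongs to the 4-acetylphenyl member. Subtracting the nitro member's reaction energy from the 4-acetylphenyl member's gives the energy of a formal exchange: the 4-acetylphenyl member's reaction forwards, the nitro member's backwards. Between the gas phase and the conductor-like model of toluene the shifts in reaction energy are +0.8 kcal/mol for the nitro member, -0.3 kcal/mol for the 4-acetylphenyl member; that takes the difference from -0.5 kcal/mol to -1.6 kcal/mol: a change of 1.1 kcal/mol. For 146 counted pairs from 120 reactions of the class, a reaction energy shifts by 0.4 kcal/mol in the median, a difference by 0.5 kcal/mol (sizes only); eight in ten differences change by 0.9 kcal/mol at most; 95 pairs can be ranked in the gas phase, and in the conductor-like model of toluene the ranking is unchanged in 87, reversed in none and lost, as too close, in 8; this pair is one of the pairs counted for the class. If a further pair from the class is to be judged, the difference in the gas phase serves as the estimate in the conductor-like model of toluene, to within 0.9 kcal/mol eight times out of ten; in 87 of the 95 ranked pairs the lower member stays the same; for a single reaction energy the median shift, 0.4 kcal/mol, is not above the 0.5 kcal/mol by which a difference changes; what is measured is the change of medium, not the error of the continuum model. In this pair the difference changes by 1.1 kcal/mol, outside the rule's 0.9 kcal/mol; the call is too close in the gas phase; in the conductor-like model of toluene the lower reaction energy belongs to the 4-acetylphenyl member.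

How often such an estimate holds was counted on some computed cases of the class; for further cases it may hold less often.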